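Let us begin at the reactant end of the path, where no bond has started to change and you have two partners in front of you. Here is the whole step as drawn: `COC(=O)[N-:1]/[N+:4](C)=[N:8]/C.c1coc([C:5]#[CH:7])n1>>COC(=O)[N:1]1[N:4](C)[N:8](C)[C:5](c2ncco2)=[CH:7]1`. As drawn, from left to right, this step is a 1,3-dipolar cycloaddition of an azimine to an alkyne.

Take the azimine `C/[N:8]=[N+:4](\C)[N-:1]C(=O)OC`. What is it made of? Its backbone is a chain of three nitrogens: N1, N4 and N8. N1 stands at one end of the chain, carries the formal negative charge and bears a methoxycarbonyl group. And the middle of the chain? N4 carries the formal positive charge and bears a methyl group. A double bond joins N4 to N8, the other end of the chain, and N8 bears a methyl group of its own.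

Now look at the alkyne `[CH:7]#[C:5]c1ncco1`. A triple bond joins C5 to C7. C7 is the terminal carbon and bears one hydrogen. C5 bears an oxazole ring, and the atom bonded to C5 is the ring carbon that stands between the ring oxygen and the ring nitrogen.

What has to happen to reach the product `COC(=O)[N:1]1[CH:7]=[C:5](c2ncco2)[N:8](C)[N:4]1C`? Read the labels across the arrow. N8-C5 forms: the nitrogen with the methyl group is bonded to the carbon with the oxazole ring. N1-C7 forms: the nitrogen with the methoxycarbonyl group is bonded to the carbon with the hydrogen. Those are the two new bonds of this step, and no bond breaks. Two bonds stay in place and change their order. N8-N4 is a double bond in the azimine and a single bond in the product. C5-C7 is a triple bond in the alkyne and a double bond in the product.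

What do you see in the product? It holds a five-membered ring of three nitrogens and two carbons, drawn with no formal charges. Walk round that ring and every group is still in its place: the methoxycarbonyl group on N1, a methyl group on N4, a methyl group on N8, the oxazole ring on C5 and the hydrogen on C7.

Energies are electronic, at B3LYP-D3(BJ)/def2-SVP in the gas phase, counted from the complex of the two partners; how far a bond has come means the share made of its change in Wiberg bond order between the path's two ends. 13.0 kcal/mol up to the saddle point, -50.8 kcal/mol from end to end of the path. The saddle point in numbers: N8-C5 2.51 Å (bond order 0.20) and N1-C7 1.91 Å (bond order 0.44). On the mean the two forming bonds have come 29% of their way at the saddle point; the 158 steps of its class computed alike show a median of 30%, eight of ten between 28% and 32%: this step lies at the lower edge of that span, within a point of its end. Of these steps the half with a reaction energy of -51.5 kcal/mol or under has its saddle points at a median of 29%, the other half at 30%: within a point of each other: in this class the two halves do not part; this step is of the less downhill half. Beside two other classes computed alike, from the most downhill on, each with its median reaction energy and the median of how far the bonds have come at its saddle points: this step's own class, 158 steps: -51.5 kcal/mol, 30%; 142 steps of the kind a loss of carbon dioxide from a beta-lactone ([2+2] cycloreversion to an alkene): -14.7 kcal/mol, 59%; 58 steps of the kind a 1,5-electrocyclisation of a vinyldiazo compound to a 3H-pyrazole: -2.4 kcal/mol, 41%. On a next step of this step's class allow for 2 points to either side of the class's median: eight of ten or more of its steps lie within that. At the more reliable ωB97M-V/def2-TZVP the median reaction energy for the 1,5-electrocyclisation of a vinyldiazo compound to a 3H-pyrazole would be about -9 kcal/mol in place of -2.4 kcal/mol.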